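Reaction: `C[C-:8]=[N+:6]=[C:5](C)O.O[CH3:3]>>C/[C:8](=[N:6]/[CH:5](C)O)[CH2:3]O`. Sorted by what happens to the bonds, this step stands with steps that start from two molecules, from a public data set, recomputed at one level, in which likewise a carbon-carbon bond forms, a carbon-hydrogen bond forms, a carbon-hydrogen bond breaks and a carbon-nitrogen double bond becomes a single bond. Membership goes by the changing bonds and by which of them share an atom, not by what else the molecules bear; the largest member has 10 non-hydrogen atoms.

To make: C3-C8 and C5-H3. To break: C3-H3. C5-N6 drops to a single bond in the same step. The first molecule has a three-atom core, C8, N6, C5, with N6 double-bonded to both carbons as drawn. C8 bears a formal negative charge and a methyl group. N6 bears a formal positive charge and no other substituent. C5 bears a methyl group and a hydroxyl group. The second molecule is methanol: C3 carries the hydroxyl group and three hydrogens, H3 among them. Two different carbons of the first molecule receive something: C5 takes H3 from C3, and C8 takes C3 itself. The two molecules end up as one, and the formal charges are gone as drawn. New in the product: C8 bears a hydroxymethyl group through C3, C3 bears two hydrogens, its hydroxyl group and C8, and C5 is a saturated carbon bearing the former H3, with N6 held by a single bond.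

The two barriers are taken from the separated molecules; one level serves throughout, B3LYP-D3(BJ)/def2-SVP in the gas phase, for geometries and harmonic frequencies too; in this class two molecules meet at the saddle point. The zero-point energy is the vibrational energy left at absolute zero; the saddle point's share less the starting point's is added to the electronic barrier. -1.2 kcal/mol: that is the correction of this step, whose barrier is 35.5 kcal/mol in electronic energy and 34.3 kcal/mol with zero-point energy. Counted over 64 of the class's steps, the correction has a median of -0.9 kcal/mol; the middle four fifths reach from -1.6 kcal/mol to -0.2 kcal/mol; the step told here lies inside that range. An estimate for a further step of the class: its electronic barrier with 0.9 kcal/mol taken off, give or take 0.7 kcal/mol; at least four counted steps in five bear that out. Here: 35.5 kcal/mol less 0.9 kcal/mol leaves 34.6 kcal/mol, against 34.3 kcal/mol computed: 0.3 kcal/mol apart, inside the margin.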